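Question: how does the open chain `N/[N:4]=[C:2](N)/[CH:1]=[CH:9]\N` close to the four-membered ring `N[N:4]1[C:2](N)=[CH:1][C@H:9]1N`, where on the path does the transition state lie, and how high is the barrier?

Start with the groups on the reacting atoms. N4 is doubly bonded to C2 and carries an amino group. C2 carries a second amino group and is singly bonded to C1. C1 bears one hydrogen and is doubly bonded to C9, and C9 carries a hydrogen and the third amino group. The four atoms N4, C2, C1 and C9 make an unbroken chain, and N4 and C9 are its two ends. In the product these ends are joined, so the ring has four atoms. The bond C9-N4 forms. The bond C1-C9 drops to a single bond. The bond C2-C1 rises to a double bond. The bond C2-N4 drops to a single bond. As drawn, no bond breaks, and C9 becomes a stereocentre with four different neighbours.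

What would one expect from the structures alone? The forecaster reasoned that the cost would lie in bringing the chain ends together and in giving up the delocalization of the chain. It thought that the three amino groups would give no clean polarization between the two ends, so that no easy charge-separated route should open. The forecaster held that the open chain should be well stabilized by its amino groups, and that the small ring should lie above it in energy. From this the forecaster inferred that the ring would have to be almost closed at the top of the path, and it therefore guessed a late transition state. With a single new bond and no intermediate, the path was expected to run in one stage. The barrier was expected to be large.

Now follow the path from the chain toward the ring. For the conventions, the level is B3LYP-D3(BJ)/def2-SVP in the gas phase and the energies are given in electronic energy, unless something else is named; a barrier is counted from the minimum at the reactant end of the path; in addition, the charges are IAO charges and the bond orders are of Wiberg's kind, in the IAO basis. On the course of the path, the blind forecast that the path would run in one stage holds: the path has a single stage. The thing to watch is the distance between the two chain ends. Near the middle of the bond changes the calculation finds that at 50% of the stretch of the path in which the bonds change the electronic energy at B3LYP-D3(BJ)/def2-SVP in the gas phase is 50.3 kcal/mol above the minimum at the reactant end of the path, with C9-N4 at 2.06 Å (bond order 0.46). Where does the top of the climb stand? The calculation finds that the transition state comes at 43% of the stretch of the path in which the bonds change. On its position, the blind forecast that the transition state would be late does not hold: judged by how far the bond changes have come, the transition state is central.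

Next look at the ring end of the stretch, where C9 has four neighbours. There the calculation finds that at 98% of the stretch of the path in which the bonds change the electronic energy at B3LYP-D3(BJ)/def2-SVP in the gas phase is 37.6 kcal/mol above the minimum at the reactant end of the path, with C9-N4 at 1.64 Å (bond order 0.80).

How high is the climb? The calculation gives a barrier of 50.6 kcal/mol in electronic energy above the minimum at the reactant end of the path at B3LYP-D3(BJ)/def2-SVP in the gas phase. With the second functional on the same geometries the calculation gives a barrier of 50.8 kcal/mol in electronic energy above the minimum at the reactant end of the path at ωB97M-V/def2-TZVP//B3LYP-D3(BJ)/def2-SVP in the gas phase. As for the height, the blind forecast of 40.0 kcal/mol for the barrier in electronic energy above the minimum at the reactant end of the path at B3LYP-D3(BJ)/def2-SVP in the gas phase came out 10.6 kcal/mol too low.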